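Reading the drawing `N#Cc1cccc([C:4](=[O:9])[N-:1][N+:3]#[C:7]c2ccccc2)c1>>N#Cc1cccc(-[c:4]2[o:9][c:7](-c3ccccc3)[n:3][n:1]2)c1` from the left, C4 is a carbonyl carbon, double-bonded to O9 and carrying the aromatic ring with the cyano group. Its other neighbour is N1, which bears the negative charge and is tied to N3, the positive nitrogen. N3 is triple-bonded to C7, and C7 carries a plain phenyl ring. The chain O9, C4, N1, N3, C7 is open, with O9 at one end and C7 at the other. The new bond is C7-O9, and it closes the chain. C4-O9 drops to a single bond, N3-C7 drops to a double bond, and N1-C4 rises to a double bond. The product carries a ring of five atoms, and both formal charges are gone.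

The step drawn here, read from left to right, is a ring closure of an N-acyl nitrile imine to a 1,3,4-oxadiazole.

How high is the climb from the open chain to the saddle point? How far does that figure move when the energy is counted another way? And where does the step end up?

One saddle point can be quoted as several barriers, all of them correct. For this step, the level is ωB97M-V/def2-TZVP//B3LYP-D3(BJ)/def2-SVP in the gas phase and the energies are given in electronic energy, unless something else is named; a barrier is counted from the reactant at its lowest located minimum. For closing C7-O9, starting from the bare electronic energy, the calculation finds a barrier of 5.4 kcal/mol in electronic energy above the reactant at its lowest located minimum at ωB97M-V/def2-TZVP//B3LYP-D3(BJ)/def2-SVP in the gas phase.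

Now take the other counts one at a time. Zero-point energy comes next, and the step has a barrier of 5.0 kcal/mol in electronic energy with zero-point energy above the reactant at its lowest located minimum at ωB97M-V/def2-TZVP//B3LYP-D3(BJ)/def2-SVP in the gas phase.

The enthalpy of activation is the difference in heat content between the saddle point and the reactant at a given temperature. On that count the ring closure shows a barrier of 4.4 kcal/mol in enthalpy above the reactant at its lowest located minimum at ωB97M-V/def2-TZVP//B3LYP-D3(BJ)/def2-SVP in the gas phase.

Free energy comes in several versions. The plain harmonic treatment gives a barrier of 6.0 kcal/mol in free energy (harmonic, 1 atm) above the reactant at its lowest located minimum at ωB97M-V/def2-TZVP//B3LYP-D3(BJ)/def2-SVP in the gas phase. Switching the standard state, the step has a barrier of 6.0 kcal/mol in free energy (harmonic, 1 M) above the reactant at its lowest located minimum at ωB97M-V/def2-TZVP//B3LYP-D3(BJ)/def2-SVP in the gas phase. Treating the low modes after Grimme brings a barrier of 5.7 kcal/mol in free energy (low modes after Grimme, 1 atm) above the reactant at its lowest located minimum at ωB97M-V/def2-TZVP//B3LYP-D3(BJ)/def2-SVP in the gas phase. With that treatment and the switched standard state in place, the closure shows a barrier of 5.7 kcal/mol in free energy (low modes after Grimme, 1 M) above the reactant at its lowest located minimum at ωB97M-V/def2-TZVP//B3LYP-D3(BJ)/def2-SVP in the gas phase.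

That leaves the far side of the saddle point, the finished ring. The step has a reaction energy in electronic energy between the minima at the two ends of the path at ωB97M-V/def2-TZVP//B3LYP-D3(BJ)/def2-SVP in the gas phase that comes to -39.2 kcal/mol. The geometry level shows a reaction energy in electronic energy between the minima at the two ends of the path at B3LYP-D3(BJ)/def2-SVP in the gas phase that comes to -31.0 kcal/mol.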